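`Fc1cccc([C:3]#[N+:1][S-:4])c1.CS[CH:7]=[CH2:8]>>CS[C@@H:7]1[S:4][N:1]=[C:3](c2cccc(F)c2)[CH2:8]1`

`CC(C)(C)[C:3]#[N+:1][S-:4].CS[CH:7]=[CH2:8]>>CS[C@@H:7]1[S:4][N:1]=[C:3](C(C)(C)C)[CH2:8]1`

The two reactions shown share their class: either one, taken from left to right as drawn, is a 1,3-dipolar cycloaddition of a nitrile sulfide to an alkene.

The single change between the two reactions is the group on C3: a 3-fluorophenyl ring in the 3-fluorophenyl member, a tert-butyl group in the tert-butyl member. On the left-hand side of each reaction stand two separate molecules. One is the nitrile sulfide, with C3, N1 and S4 in a chain, a formal positive charge on N1 and a formal negative charge on S4. The other is the alkene, whose C7 bears a methylthio group and whose C8 is a methylene end. On the right-hand side stands one molecule with a five-membered ring. In both reactions, C3-C8 and S4-C7 form, and these two new bonds close that ring. C3-N1 drops from a triple to a double bond, C8-C7 drops to a single bond, and the formal charges on N1 and S4 are gone. The changed group stands directly on C3, an atom whose bonds change, on both sides: on the left at the carbon end of the chain, on the right on the ring carbon double-bonded to N1. In the 3-fluorophenyl member, the fluorine stands on the aryl ring, meta to the carbon bonded to C3.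

Which member has the lower, that is the more negative, reaction energy is said only for differences above 1.0 kcal/mol; the structures of reactants and products were optimised once, at B3LYP-D3(BJ)/def2-SVP, and their harmonic frequencies come from that level too; one definition serves both members: right-hand side less left-hand side, taken between the separate, relaxed molecules of the two sides; the level B3LYP-D3(BJ)/def2-SVP and the gas phase are common to the four reaction energies; each free energy is that of ideal gases at 1 atm and 298.15 K; both reactions join two molecules into one; the entropy lost with the free motion of two molecules enters only the free energy, with a plus sign.

In electronic energy the reaction energy of the 3-fluorophenyl member is -47.3 kcal/mol and that of the tert-butyl member -46.1 kcal/mol: a difference of 1.2 kcal/mol, and the 3-fluorophenyl member lies lower.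

In free energy, -28.9 kcal/mol is computed as the reaction energy of the 3-fluorophenyl member, -27.9 kcal/mol as that of the tert-butyl member, 1.0 kcal/mol from each other: no lower member is named.

The difference, the tert-butyl member's reaction energy less the 3-fluorophenyl member's, is itself a reaction energy: that of a formal exchange, the tert-butyl member's reaction run forwards and the 3-fluorophenyl member's run backwards.

The shifts from electronic energy to free energy are +18.4 kcal/mol (the 3-fluorophenyl member) and +18.2 kcal/mol (the tert-butyl member): the difference goes from +1.2 kcal/mol to +1.0 kcal/mol, a change of 0.2 kcal/mol.

Within the class (1,131 counted pairs from 621 reactions), the median sizes are 17.4 kcal/mol for the shift of a reaction energy and 0.7 kcal/mol for the change of a difference; in eight pairs out of ten the change stays at 1.4 kcal/mol or less; a lower member is named in electronic energy in 879 pairs; in free energy that member stays lower in 802, gives way in none, and the call is too close in 77; this pair was itself counted.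

In the case of one more pair from this class, no correction is applied: the difference in electronic energy is taken over in free energy, and eight times out of ten that misses by 1.4 kcal/mol or less; the ranking is kept in 802 of 879 ranked pairs; one reaction energy alone shifts by 17.4 kcal/mol in the median, at least double the 0.7 kcal/mol of a difference; the counts compare one setting with the other and give no verdict on the harmonic treatment.

This pair: a change of 0.2 kcal/mol in the difference, within the 1.4 kcal/mol that covers eight pairs in ten; in electronic energy the lower reaction energy belongs to the 3-fluorophenyl member; in free energy the call is too close.

How often such an estimate holds was counted on some computed cases of the class; for further cases it may hold less often.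

With the geometries unchanged, a better level, ωB97M-V/def2-TZVP, gives electronic reaction energies of -54.3 kcal/mol for the 3-fluorophenyl member and -51.6 kcal/mol for the tert-butyl member. In free energy, by the same corrections as above, they become -35.9 kcal/mol for the 3-fluorophenyl member and -33.4 kcal/mol for the tert-butyl member, so there the 3-fluorophenyl member has the lower reaction energy.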